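The starting structure `O=[C:4]1[CH:9]=[C:8](c2ccco2)[C@@H:5]1F` is a ketone built on a four-membered ring that holds one carbon-carbon double bond. The carbonyl carbon is C4. Bonded to it are C5, which bears a fluorine and a hydrogen, and C9, which bears one hydrogen and is doubly bonded to C8. C8 carries the furan ring and is also bonded to C5, and this bond completes the ring. Opening the ring changes these bonds on both paths: C4-C5 breaks, C4-C9 rises to a double bond, C8-C5 rises to a double bond, and C9-C8 drops to a single bond. C4 thereby ends up as the middle carbon of a ketene unit, doubly bonded to oxygen and to C9. The E-alkene path is `O=[C:4]1[CH:9]=[C:8](c2ccco2)[C@@H:5]1F>>O=[C:4]=[CH:9]/[C:8](c1ccco1)=[CH:5]\F`; the Z-alkene path is `O=[C:4]1[CH:9]=[C:8](c2ccco2)[C@H:5]1F>>O=[C:4]=[CH:9]/[C:8](c1ccco1)=[CH:5]/F`. The two starting structures are drawn as mirror images, but either enantiomer can take either path. The fork lies in the geometry at the C8-C5 double bond of the products `O=[C:4]=[CH:9]/[C:8](=[CH:5]\F)c1ccco1` and `O=[C:4]=[CH:9]/[C:8](=[CH:5]/F)c1ccco1`. In the E-alkene the fluorine stands cis to C9, and in the Z-alkene it stands trans to C9.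

From the structures alone, one would expect the sense of rotation at C5 to separate the two paths. The forecaster pictured the fluorine swinging outward on the way to the Z-alkene and inward on the way to the E-alkene. The forecaster reasoned that outward rotation would let the fluorine lone pairs overlap with the electron-poor end of the breaking bond, and that this overlap would be stabilising. The forecaster argued that inward rotation would force those lone pairs into the electron-rich region of the forming pi system. It reasoned that the inward fluorine would also meet repulsion from the carbonyl oxygen as the ketene forms. The furan ring was thought to be too remote from C5 to tell the paths apart. The forecaster expected that the Z-alkene path would have the lower barrier. The forecaster judged that a lone fluorine at a breaking bond would alone open a gap of a size it could name.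

Unless something else is named, an energy here is an electronic energy at ωB97M-V/def2-TZVP on geometries from B3LYP-D3(BJ)/def2-SVP in the gas phase, and a barrier is counted from the reactant at its lowest located minimum. For the direction of the fork, the blind forecast that the Z-alkene path would have the lower barrier holds: the barrier in electronic energy above the reactant at its lowest located minimum at ωB97M-V/def2-TZVP//B3LYP-D3(BJ)/def2-SVP in the gas phase on the Z-alkene path, 26.3 kcal/mol, is lower than that on the E-alkene path, 37.9 kcal/mol. The blind forecast of 10.0 kcal/mol for the gap by which the Z-alkene path would lie below the other, both barriers taken in electronic energy above the reactant at its lowest located minimum at ωB97M-V/def2-TZVP//B3LYP-D3(BJ)/def2-SVP in the gas phase, came out 1.6 kcal/mol too small, which counts as a hit. Set side by side, the barrier in electronic energy above the reactant at its lowest located minimum at ωB97M-V/def2-TZVP//B3LYP-D3(BJ)/def2-SVP in the gas phase of the Z-alkene path lies 11.6 kcal/mol below that of the E-alkene path, and the Z-alkene path is favoured over the E-alkene path, of the paths computed.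

The two saddle points can now be placed on the way from ring to open chain. By bond order is meant the Wiberg bond order in the IAO basis, by charge the IAO charge, at B3LYP-D3(BJ)/def2-SVP. The transition state is central in both paths. The next question concerns the two carbons of the breaking bond, C4 and C5, and the charge each carries at those saddle points. The two paths are about the same in the charge on C4 and the charge on C5, all at the transition state. Beyond the saddle points lie the two open-chain products, each with its ketene unit and with the furan ring on C8. The reaction energy in electronic energy between the separate, relaxed molecules of the two sides at ωB97M-V/def2-TZVP//B3LYP-D3(BJ)/def2-SVP in the gas phase on the E-alkene path, 1.3 kcal/mol, and that on the Z-alkene path, 1.8 kcal/mol, are about the same. The comparison of barriers can also be made with the method used for the geometries, and there the barrier in electronic energy above the reactant at its lowest located minimum at B3LYP-D3(BJ)/def2-SVP in the gas phase on the E-alkene path, 34.4 kcal/mol, is higher than that on the Z-alkene path, 22.2 kcal/mol.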